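Two bonds have to be made in `O=c1o[cH:5][cH:6][cH:7][cH:1]1.CS[C:2]#[CH:8]>>CS[C:2]1=[CH:8][C@H:1]2C(=O)O[C@@H:5]1[CH:6]=[CH:7]2`, C1-C8 and C5-C2, and none has to be broken. As drawn, from left to right, this step is a Diels-Alder reaction of a 2-pyrone with an alkyne. The pyrone ring holds a single oxygen, with a carbonyl group on the carbon next to that oxygen. C5 is the ring carbon bonded to the ring oxygen, and C1 is the ring carbon bonded to the carbonyl carbon. The alkyne is terminal: C8 carries a hydrogen, and C2 carries the sulfur of a methylthio group. C5-C2 joins the oxygen-bearing carbon of the pyrone to the sulfur-bearing carbon of the alkyne, and C1-C8 joins the carbon beside the carbonyl to the hydrogen-bearing alkyne carbon. In the pyrone ring, C6-C5 and C1-C7 each drop to a single bond, and C7-C6 rises to a double bond. C8-C2, a triple bond in the alkyne, is a double bond in the product. The product is bicyclic: C1 and C5 are bridgeheads linked by three bridges of two atoms each, namely C7 and C6, C8 and C2, and the carbonyl carbon with the ring oxygen. Each of C1 and C5 is a drawn stereocentre with four single bonds. All barriers rest on electronic energies from B3LYP-D3(BJ)/def2-SVP; the geometries are those optimised in the gas phase, and a solvent model enters by single-point energies on them; every barrier is taken from the separated molecules. For this step the calculation gives a barrier of 16.8 kcal/mol in the gas phase and of 17.5 kcal/mol in a conductor-like polarizable continuum model of toluene: the change of medium shifts the barrier by +0.7 kcal/mol. Among the steps counted for the class, 389 in all, the shifts centre on a median of +0.7 kcal/mol, with eight of ten inside +0.3 kcal/mol to +1.2 kcal/mol; this step is one of the counted; it lies within that span. Turning to a further step of this class, its barrier in the gas phase plus 0.7 kcal/mol stands for the one in the conductor-like model of toluene, the margin being 0.5 kcal/mol (so far does the span reach from its median); the margin is on the shift alone, not on how true the continuum model is; the margin of this class is larger than half of its median shift (0.5 kcal/mol against 0.7 kcal/mol): in eight of ten counted steps the barrier shifts the same way, by +0.3 kcal/mol at one end and +1.2 kcal/mol at the other. For the step at hand, 16.8 kcal/mol plus 0.7 kcal/mol gives 17.5 kcal/mol, the very value computed in the conductor-like model of toluene, to the tenth; with nothing added the gap would be 0.7 kcal/mol.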